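Same bonds on both sides of the step, and the same drawing at the start and at the finish: nothing forms, nothing breaks, and the only thing that moves is one ring turning against another about a single bond. Each shows the passage of two joined aromatic rings through a common plane. My routine for each drawing stays fixed: find the axis, list the atoms flanking it on each ring, then pair them up as they meet on the way through. The neural network potential OrbMol v2 yielded the energies and structures.

First comes `c1c2cc(-c3n[n:7][n:3](-[c:8]4[c:1](ncc[cH:5]4)F)[c:6]3[CH3:2])ccc2ncc1`, molecule A, where N3-C8 ties a triazole ring to a pyridine ring, and the triazole carries a quinoline on the carbon beside C6. Next to the axis of molecule A, C6 bears a methyl group, N7 is bare, C1 bears a fluorine and C5 bears a hydrogen. In the flat form of molecule A C6 lines up with C5, and N7 with C1.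

Next comes `C1CC(CCC1)(O)C#Cc1nc(c2c([n:9]([CH3:16])[c:15](-[c:12]3[cH:10]ccc[c:14]3F)[n:11]2)n1)N`, molecule B. Here C15-C12 joins the imidazole part of a purine to a benzene ring, while the other ring of the purine holds an amino group and an alkyne arm ending in a cyclohexanol. Next to the axis of molecule B, N11 is bare, N9 bears a methyl group, C10 bears a hydrogen and C14 bears a fluorine. In the flat form of molecule B N9 lines up with C10, and N11 with C14.

Last comes `c1c[c:24](F)[c:20](-[n:17]2[c:23]([CH3:22])cc(CNC3CCCCC3)[c:21]2C)[cH:19]c1`, molecule C, with N17-C20 linking a pyrrole ring to a benzene ring, plus a cyclohexylamine arm attached through a methylene on the carbon beside C21. Around N17-C20 of molecule C, C23 bears a methyl group, C21 bears a methyl group, C24 bears a fluorine and C19 bears a hydrogen. Going through the plane brings C23 of molecule C past C19 and C21 past C24.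

With all the pairs laid out, how do the barriers rank?

Barriers start from the first minimum, as gas-phase electronic energy. Going in drawing order, the calculation locates a saddle point 9.9 kcal/mol above the start for molecule A, and it gives a climb of 4.3 kcal/mol to the saddle point for molecule B. The last path passes over a saddle point 23.2 kcal/mol above the start for molecule C. A single starting conformer stands behind each barrier.

Now the geometry along each path, ring plane against ring plane. The angle between the two ring planes of molecule A is about 50° at the outset, 3° at the top and about 60° at the finish. The angle between the two ring planes of molecule B goes from about 50° at the outset to 0° at the top and to about 50° at the finish. The angle between the two ring planes of molecule C is about 70° at the outset, 7° at the top and about 70° at the finish. Each molecule has one computed transition state here, and others may exist.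

For contacts at the top, I note one hydrogen pair per molecule, each made of a methyl hydrogen on one side and a ring hydrogen on the other. Where C6 of molecule A passes C5, H2···H5 closes to 2.04 Å at the top. At the top, where N9 of molecule B meets C10, H16···H10 is down to 2.09 Å. On the edge where C23 of molecule C faces C19, the closest contact at the top is H22···H19 at 1.85 Å. The potential imitates ωB97M-V in def2-TZVPD.

Last job is the bookkeeping on the end points. Counted from the start, the final form of molecule A is 1.0 kcal/mol higher. End minus start of molecule B comes to 0.0 kcal/mol, and the two count as level. Ranked by rising barrier: molecule B, molecule A, molecule C. End minus start of molecule C comes to 0.3 kcal/mol, and the two count as level. These are different molecules, so a gap in barrier need not come from the axis alone.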